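What the forecaster could see was a pair of drawn structures, the list of bonds that change, and the method to be used. What it could not see was any number: no energy, no length, no bond order. The reaction is `O[C:4](O)=[O:3].C[CH2:8]C>>C[CH:8](C)[C:4](O)(O)[OH:3]`. To name the two molecules, partner A is `C[CH2:8]C`, which bears C8 and H8, and partner B is `[O:3]=[C:4](O)O`, which bears O3 and C4. Read off the drawings, the job is plain enough. The C8-H8 bond breaks. The C8-C4 bond forms, and the H8-O3 bond forms as well. The double bond C4-O3 drops to a single bond. The four reacting atoms, C8, H8, O3 and C4, have to close up into a ring of four atoms at the transition state, and one of those four is the hydrogen that changes hands.

From that ring the forecaster reasoned toward its barrier. It reasoned that a hydrogen moving inside such a tight ring would lie off the axis of the bond it leaves and of the bond it enters. Overlap would then be poor, and a very high barrier was expected. The forecaster thought the two hydroxyl groups on C4 would feed electron density into the carbonyl group, so that C4 should be a poor target for a carbon of propane that was expected to be only weakly nucleophilic. The forecaster judged that nothing polar and nothing radical would help the step along. The forecaster assumed that the product, with three hydroxyl groups and an isopropyl group on one carbon, would gain little from the new carbon-carbon bond, so that the overall energy change should be small. From that small energy change it inferred a transition state of central character. The hydrogen was expected to be about midway between C8 and O3, and the new carbon-carbon bond was expected to be only partly made and still long.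

Now to the optimised saddle point, geometry before energy. The carbon-carbon contact comes out as C8-C4 measuring 2.17 Å at the transition state, against C8-C4 measuring 1.54 Å at the product end of the path. On this distance, the blind forecast of 2.15 Å for C8-C4 at the transition state is 0.02 Å shorter than the calculated value and counts as a hit. The hydrogen is the next thing to locate. The saddle point has H8-O3 measuring 1.22 Å, with C8-H8 measuring 1.46 Å. The forecast of 1.35 Å for H8-O3 is 0.13 Å longer than the calculated value and counts as a hit. The motion across the top belongs to the hydrogen: there is a single imaginary frequency of 2149i cm-1, and within that mode C8-H8 makes up 58% of the stretching of the three forming and breaking bonds in the imaginary mode, while H8-O3 makes up 42% of the stretching of the three forming and breaking bonds in the imaginary mode.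

How far each bond has come is a question for bond orders, and here by bond order is meant the Wiberg bond order in the IAO basis, by charge the IAO charge, at B3LYP-D3(BJ)/def2-SVP. For the bond being given up, C8-H8 has covered 68% of the way to its product bond order at the transition state. For the two being made, H8-O3 has covered 43% of the way to its product bond order, and C8-C4 has covered 37% of the way to its product bond order. The carbonyl bond stands at a C4-O3 bond order of 1.15. Over the set, on average the three forming and breaking bonds stand at 49% of their change in bond order. As to where on the path the saddle point lies, the blind forecast that the transition state would be central holds: the transition state is central.

That leaves the height of the climb. A word on bookkeeping: barriers are counted from the separated molecules; unless something else is named they are given in electronic energy, in the gas phase, at ωB97M-V/def2-TZVP//B3LYP-D3(BJ)/def2-SVP. Bending each molecule into its saddle-point shape has its own price, and the electronic distortion energy of partner A at B3LYP-D3(BJ)/def2-SVP in the gas phase, 43.1 kcal/mol, is larger than that of partner B, 22.3 kcal/mol. Between the bent molecules the analysis finds an electronic interaction energy of 13.5 kcal/mol between the two distorted partners at the transition state at B3LYP-D3(BJ)/def2-SVP in the gas phase. With the other functional, the same geometries give an 81.6 kcal/mol barrier in electronic energy above the separated molecules at M06-2X/def2-TZVP//B3LYP-D3(BJ)/def2-SVP in the gas phase. The reference method returns an 82.2 kcal/mol barrier in electronic energy above the separated molecules at ωB97M-V/def2-TZVP//B3LYP-D3(BJ)/def2-SVP in the gas phase. Against that figure, the blind forecast of 68.0 kcal/mol for the barrier in electronic energy above the separated molecules at ωB97M-V/def2-TZVP//B3LYP-D3(BJ)/def2-SVP in the gas phase lies 14.2 kcal/mol under the calculated value.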